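`C[C-:8]=[N+:4]=NN.[CH4:3]`

Two bonds have to be made and one broken: C8-H3 forms, C8-C3 forms, and C3-H3 breaks. The reaction is `C[C-:8]=[N+:4]=NN.[CH4:3]>>C[CH:8](/[N:4]=N\N)[CH3:3]`. In `C[C-:8]=[N+:4]=NN` the carbon C8 carries a formal negative charge, bears a methyl group and is joined to N4, which carries a formal positive charge. The partner `[CH4:3]` offers one of its bonds to hydrogen. In the product `C[CH:8](/[N:4]=N\N)[CH3:3]` both H3 and C3 sit on C8, so this single carbon takes up both ends of the bond that is given up. At the saddle point the reacting atoms C8, C3 and H3 form a ring of three atoms.

The saddle point and the minima on both sides were optimised at B3LYP-D3(BJ)/def2-SVP, and every other level discussed below is a single point on those geometries. Two questions are open. How high is the barrier at the level of the geometries? How far does the number move when the level is changed?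

On conventions, energies are given in electronic energy at B3LYP-D3(BJ)/def2-SVP in the gas phase, unless something else is named, and a barrier is counted from the separated molecules. For the insertion at C8 the calculation gives a 34.7 kcal/mol barrier in electronic energy above the separated molecules at B3LYP-D3(BJ)/def2-SVP in the gas phase.

The next level to consider is B3LYP/def2-SVP, for which the calculation gives a 39.5 kcal/mol barrier in electronic energy above the separated molecules at B3LYP/def2-SVP//B3LYP-D3(BJ)/def2-SVP in the gas phase. Set against the level of the geometries, in electronic energy in the gas phase, the change from B3LYP-D3(BJ)/def2-SVP to B3LYP/def2-SVP//B3LYP-D3(BJ)/def2-SVP raises the barrier, counted from the separated molecules, by 4.8 kcal/mol.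

The remaining level is M06-2X/def2-TZVP, and here the calculation gives a 37.8 kcal/mol barrier in electronic energy above the separated molecules at M06-2X/def2-TZVP//B3LYP-D3(BJ)/def2-SVP in the gas phase. According to the calculation, in electronic energy in the gas phase, the change from B3LYP-D3(BJ)/def2-SVP to M06-2X/def2-TZVP//B3LYP-D3(BJ)/def2-SVP raises the barrier, counted from the separated molecules, by 3.2 kcal/mol.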